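One bond has to be made and one broken in `C[N+:6]([B-:7](F)(F)[CH2:2][C:5](c1ccc(C#N)cc1)=[CH2:9])=[CH2:1]>>C[N:6]([B:7](F)F)[CH2:1][CH2:9][C:5](c1ccc(C#N)cc1)=[CH2:2]`. C9-C1 forms. C2-B7 breaks. As drawn, from left to right, this step is a transfer of the allyl group from boron to the imine carbon within the adduct of an allylborane with an imine, over a ring of six, giving an aminoborane. In the reactant `[CH2:9]=[C:5]([CH2:2][B-:7](F)(F)[N+:6](=[CH2:1])C)c1ccc(C#N)cc1`, B7 has four neighbours, namely two fluorines, the methylene carbon C2 and N6, and it carries a formal negative charge. N6 carries the formal positive charge; besides B7 it holds a methyl group and a double bond to the methylene carbon C1. C2 is joined to C5, an alkene carbon that bears a para-cyanophenyl group and whose double bond runs to the terminal methylene carbon C9. The product is `[CH2:2]=[C:5]([CH2:9][CH2:1][N:6](C)[B:7](F)F)c1ccc(C#N)cc1`, a molecule with no formal charges. In it B7 has three neighbours, the two fluorines and N6, and N6 is a neutral nitrogen bonded to B7, the methyl group and C1. C1 and C9 are now adjacent methylene carbons in a chain that links N6 to C5. C5-C2 rises to a double bond, C9-C5 drops to a single bond, and N6-C1 drops to a single bond. C2 is the terminal methylene carbon of the alkene in the product, with C5 still bearing the aryl group. At the saddle point the reacting atoms form a ring of six atoms, a boat. Each barrier stands above the reactant at its lowest located minimum; no structure was relaxed in a solvent model: each such model acts on the gas-phase geometries as they are; all barriers rest on electronic energies from B3LYP-D3(BJ)/def2-SVP. From the gas phase to a conductor-like polarizable continuum model of acetonitrile this step's barrier goes from 13.0 kcal/mol to 15.8 kcal/mol: a change of +2.8 kcal/mol. Across the 81 steps counted in this class, a median shift of +2.1 kcal/mol is found, and a span of +0.9 kcal/mol to +3.2 kcal/mol for eight of ten; this step, itself counted, lies within that span. With a further step of the class in view, the barrier in the gas phase plus 2.1 kcal/mol serves as the estimate of the one in the conductor-like model of acetonitrile; the margin that goes with the estimate is 1.2 kcal/mol, the farthest that the span runs from its median; such a margin leaves the continuum model's own error aside; at 1.2 kcal/mol the margin is over half of the median's 2.1 kcal/mol: the rule says which way the barrier shifts rather than how far. Carried out on this step, the rule gives 13.0 kcal/mol plus 2.1 kcal/mol, that is 15.1 kcal/mol, beside 15.8 kcal/mol computed in the conductor-like model of acetonitrile; the gap, 0.7 kcal/mol, lies inside the margin; had nothing been added, 2.8 kcal/mol would lie between the two.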